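The forecaster could see the drawn structures and the bonds that change, and it could see no number from any calculation. The step as drawn is `C[SiH:8](C)[C@@H:4]1[CH:2]=[CH:9][CH:6]=[C:5]1Br>>C[SiH:8](C)[C@H:2]1[CH:4]=[C:5](Br)[CH:6]=[CH:9]1`.

What do the drawings say? The ring has five carbon atoms. On the left, C4 is the one saturated ring carbon and carries Si8, which also bears two methyl groups and a hydrogen. The ring neighbours of C4 are C2 and C5, and C5 carries the bromine. Double bonds join C2 to C9 and C5 to C6. On the right, Si8 sits on C2, and double bonds join C4 to C5 and C6 to C9. So Si8-C2 forms and Si8-C4 breaks. C4-C5 and C9-C6 rise to double bonds, while C2-C9 and C6-C5 drop to single bonds.

The step drawn here, read from left to right, is a [1,5]-sigmatropic shift of a silyl group around a cyclopentadiene ring.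

What should such a step look like from the drawings alone? The forecaster reasoned that silicon need only lean across the edge from C4 to C2. It pictured silicon bridging those two carbons in a three-centre arrangement. The forecaster thought the long and weak silicon-carbon bond and the low-lying empty orbitals on silicon should stabilise that bridge. The forecaster reasoned that the bromine on C5 would stay out of the shift itself and leave the two isomers close in energy. From that balance one would expect a transition state midway along the path. The forecaster expected silicon to stand at nearly equal distances from C4 and C2, with each bond stretched beyond a normal silicon-carbon single bond and the breaking one marginally shorter than the forming one. It guessed a figure for the barrier from that bridged arrangement.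

Where does silicon stand on its way across? The path opens with Si8-C4 at 1.94 Å at the reactant end of the path, and the calculation then reaches Si8-C4 at 2.19 Å at the transition state.

The forecast of 2.22 Å for Si8-C4 is 0.03 Å longer than the calculated value and counts as a hit.

For the other bond the optimised structures show Si8-C2 at 1.94 Å at the product end of the path and Si8-C2 at 2.20 Å at the transition state.

The forecast of 2.28 Å for Si8-C2 is 0.08 Å longer than the calculated value and counts as a hit.

How high is the climb? Barriers are counted from the minimum at the reactant end of the path; unless something else is named they are given in electronic energy, in the gas phase, at ωB97M-V/def2-TZVP//B3LYP-D3(BJ)/def2-SVP. In the calculation, the barrier in electronic energy above the minimum at the reactant end of the path in the gas phase, always with the saddle point and the minima on both sides as optimised at B3LYP-D3(BJ)/def2-SVP, comes to 15.1 kcal/mol at B3LYP-D3(BJ)/def2-SVP, 14.7 kcal/mol at B3LYP-D3(BJ)/6-31G(d), 12.8 kcal/mol at M06-2X/6-31G(d), 15.1 kcal/mol at ωB97X-D/def2-SVP and 13.6 kcal/mol at ωB97M-V/def2-TZVP. For the barrier itself, the blind forecast of 15.0 kcal/mol for the barrier in electronic energy above the minimum at the reactant end of the path at ωB97M-V/def2-TZVP//B3LYP-D3(BJ)/def2-SVP in the gas phase lies 1.4 kcal/mol over the calculated value and counts as a hit.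

The remaining energy is that of the whole step. The calculation arrives at a reaction energy in electronic energy between the minima at the two ends of the path at ωB97M-V/def2-TZVP//B3LYP-D3(BJ)/def2-SVP in the gas phase that comes to 0.2 kcal/mol.

What happens to the charges on the three atoms of the shift? Here the charges are IAO charges and the bond orders are of Wiberg's kind, in the IAO basis, at B3LYP-D3(BJ)/def2-SVP. Silicon goes with a charge of 0.97 e on Si8 at the reactant end of the path and a charge of 1.00 e on Si8 at the transition state. The carbon it leaves has a charge of -0.36 e on C4 at the reactant end of the path and a charge of -0.25 e on C4 at the transition state. The carbon it reaches has a charge of -0.16 e on C2 at the reactant end of the path and a charge of -0.24 e on C2 at the transition state.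

How far has each bond come at the top of the climb? In the ring the computed structure has a C4-C5 bond order of 1.33 and a C9-C6 bond order of 1.43. The remaining two ring bonds show a C2-C9 bond order of 1.36 and a C6-C5 bond order of 1.42. The two bonds to silicon show an Si8-C2 bond order of 0.39 and an Si8-C4 bond order of 0.39. Si8-C2 has made 49% of its change in bond order, and Si8-C4 has made 50% of its change in bond order. On average the two forming and breaking bonds stand at 50% of their change in bond order. The two bonds to silicon also give a synchronicity of 0.98 at the transition state. On the place of the saddle point along the path, the blind forecast that the transition state would be central holds: the transition state is central.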